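In `CC(C)(C)[C:2](=[O:4])[Si:5](C)(C)C` a tert-butyl group sits on the carbonyl carbon C2, which also carries a trimethylsilyl group through Si5 and is double-bonded to O4. Its partner `COc1ccc([C:2](=[O:4])[Si:5](C)(C)C)cc1` has the same silyl group and the same carbonyl, with a 4-methoxyphenyl ring on C2 in place of the tert-butyl group. The varied group therefore stands directly on a reacting atom. The step in the tert-butyl case is `CC(C)(C)[C:2](=[O:4])[Si:5](C)(C)C>>CC(C)(C)[C:2][O:4][Si:5](C)(C)C`, and the 4-methoxyphenyl case has the same reacting atoms. Si5-O4 forms, Si5-C2 breaks and C2-O4 drops to a single bond, leaving a carbene centre at C2.

The forecaster reasoned that the ring would feed electron density into the empty orbital developing at C2. The methoxy group should strengthen that donation. Conjugation with the carbonyl of the reactant should cancel part of that benefit, but conjugation with a true carbene centre should be worth more. The tert-butyl group was thought to offer weak help to C2 and no conjugation. Its carbene and the transition state leading there should receive less stabilisation. The forecaster expected the 4-methoxyphenyl member to have the lower barrier and put a figure on the gap.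

Unless something else is named, an energy here is an electronic energy at ωB97M-V/def2-TZVP on geometries from B3LYP-D3(BJ)/def2-SVP in the gas phase, and a barrier is counted from the reactant at its lowest located minimum. The blind forecast that the 4-methoxyphenyl member would have the lower barrier holds: the barrier in electronic energy above the reactant at its lowest located minimum at ωB97M-V/def2-TZVP//B3LYP-D3(BJ)/def2-SVP in the gas phase for the 4-methoxyphenyl member, 27.4 kcal/mol, is lower than that for the tert-butyl member, 29.2 kcal/mol. On the size of the gap, the blind forecast of 4.0 kcal/mol for the gap by which the 4-methoxyphenyl member would lie below the other, both barriers taken in electronic energy above the reactant at its lowest located minimum at ωB97M-V/def2-TZVP//B3LYP-D3(BJ)/def2-SVP in the gas phase, came out 2.2 kcal/mol too large. In the calculation, the barrier in electronic energy above the reactant at its lowest located minimum at ωB97M-V/def2-TZVP//B3LYP-D3(BJ)/def2-SVP in the gas phase of the tert-butyl member lies 1.8 kcal/mol above that of the 4-methoxyphenyl member.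

The varied group stands on the atom that Si5 leaves. The bond to ask about next is Si5-C2. Si5-C2 at the transition state of the tert-butyl member, 2.07 Å, is longer than that bond at the transition state of the 4-methoxyphenyl member, 2.03 Å. Then comes Si5-O4, the bond that forms. The tert-butyl member shows Si5-O4 at 1.86 Å and Si5-C2 at 2.07 Å at the transition state of the tert-butyl member, and the 4-methoxyphenyl member shows Si5-O4 at 1.86 Å and Si5-C2 at 2.03 Å at the transition state of the 4-methoxyphenyl member. By bond order is meant the Wiberg bond order in the IAO basis, at B3LYP-D3(BJ)/def2-SVP. The two members are about the same in the Si5-O4 distance, the share of its change in bond order that Si5-O4 has made and the share of its change in bond order that Si5-C2 has made, all at the transition state. At the transition state of the 4-methoxyphenyl member, Si5-O4 is further along than Si5-C2. The transition state is central in both members.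

The step ends at the carbene, and the reaction energy in electronic energy between the separate, relaxed molecules of the two sides at ωB97M-V/def2-TZVP//B3LYP-D3(BJ)/def2-SVP in the gas phase for the tert-butyl member, 23.8 kcal/mol, is higher than that for the 4-methoxyphenyl member, 21.1 kcal/mol. A second pair of barriers stands beside the one already given: the barrier in electronic energy above the reactant at its lowest located minimum at B3LYP-D3(BJ)/def2-SVP in the gas phase for the tert-butyl member, 36.6 kcal/mol, is higher than that for the 4-methoxyphenyl member, 34.1 kcal/mol.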